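`C[N@H+:3](c1ccc(Br)cc1)[BH3-:6].O=[C:4]=[O:9]`

I look at what sits on the reacting atoms. N3 carries a methyl group, a bromophenyl ring, H3 and boron. B6 carries three hydrogens, and H6 is one of them. C4 is the carbon of carbon dioxide, and O9 is one of its two oxygens. I write the whole step down: `C[N@H+:3](c1ccc(Br)cc1)[BH3-:6].O=[C:4]=[O:9]>>C[N:3](c1ccc(Br)cc1)[BH2:6].O=[CH:4][OH:9]`. The step drawn here, read from left to right, is a transfer of two hydrogens from an amine borane to carbon dioxide. I read the drawn changes one by one. H6-C4 forms. H3-O9 forms. B6-H6 breaks. H3-N3 breaks. C4-O9 drops to a single bond. On the right, N3 keeps its methyl group and its bromophenyl ring, and it stays on B6.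

Now the forecaster's reasoning, before any number. The forecaster reasoned that the carbon of carbon dioxide was a poor hydride acceptor. It judged the boron-hydrogen bond fairly strong. Both points should push the barrier up. The forecaster reasoned that the boron-nitrogen product would gain a pi interaction. It thought the aryl ring on N3 would compete with boron for the nitrogen lone pair. It judged the hydrogen transfer onto carbon dioxide close to thermoneutral or slightly uphill. It expected the whole step to run mildly downhill.

Unless the sentence names something else, read every energy as electronic energy at ωB97M-V/def2-TZVP on geometries from B3LYP-D3(BJ)/def2-SVP in the gas phase and every barrier as measured from the separated molecules. The calculation gives a 23.1 kcal/mol barrier in electronic energy above the separated molecules at ωB97M-V/def2-TZVP//B3LYP-D3(BJ)/def2-SVP in the gas phase. On the height of this step, the blind forecast of 30.0 kcal/mol for the barrier in electronic energy above the separated molecules at ωB97M-V/def2-TZVP//B3LYP-D3(BJ)/def2-SVP in the gas phase lies 6.9 kcal/mol over the calculated value.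

I leave the bare electronic energy now and go one kind at a time. My first stop is a 21.2 kcal/mol barrier in electronic energy with zero-point energy above the separated molecules at ωB97M-V/def2-TZVP//B3LYP-D3(BJ)/def2-SVP in the gas phase. Then I reach a 20.7 kcal/mol barrier in enthalpy above the separated molecules at ωB97M-V/def2-TZVP//B3LYP-D3(BJ)/def2-SVP in the gas phase. The free energy of activation is the difference in Gibbs free energy between the saddle point and the separated reactants, at a chosen temperature and standard state. The harmonic treatment gives a 31.1 kcal/mol barrier in free energy (harmonic, 1 atm) above the separated molecules at ωB97M-V/def2-TZVP//B3LYP-D3(BJ)/def2-SVP in the gas phase. Treating the low modes after Grimme brings me to a 31.8 kcal/mol barrier in free energy (low modes after Grimme, 1 atm) above the separated molecules at ωB97M-V/def2-TZVP//B3LYP-D3(BJ)/def2-SVP in the gas phase. Changing the standard state leaves me with a 29.2 kcal/mol barrier in free energy (harmonic, 1 M) above the separated molecules at ωB97M-V/def2-TZVP//B3LYP-D3(BJ)/def2-SVP in the gas phase. The low modes on that state give a 29.9 kcal/mol barrier in free energy (low modes after Grimme, 1 M) above the separated molecules at ωB97M-V/def2-TZVP//B3LYP-D3(BJ)/def2-SVP in the gas phase.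

Next I hold the structures still and change the method. One set of structures, the saddle point and the minima on both sides as optimised at B3LYP-D3(BJ)/def2-SVP, gives a barrier in electronic energy above the separated molecules in the gas phase of 15.3 kcal/mol at B3LYP-D3(BJ)/def2-SVP, 18.0 kcal/mol at B3LYP-D3(BJ)/6-31G(d), 19.8 kcal/mol at B3LYP-D3(BJ)/def2-TZVP and 23.1 kcal/mol at ωB97M-V/def2-TZVP. I check the basis sets against the geometry's own level. Set against B3LYP-D3(BJ)/def2-SVP, B3LYP-D3(BJ)/6-31G(d)//B3LYP-D3(BJ)/def2-SVP raises the barrier, counted from the separated molecules, by 2.7 kcal/mol; both barriers are in electronic energy in the gas phase. Then set against B3LYP-D3(BJ)/def2-SVP, B3LYP-D3(BJ)/def2-TZVP//B3LYP-D3(BJ)/def2-SVP raises the barrier, counted from the separated molecules, by 4.5 kcal/mol; both barriers are in electronic energy in the gas phase.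

Last I turn to the continuum models. The barrier, counted from the separated molecules, rises by 2.4 kcal/mol on the way from the gas phase into a conductor-like polarizable continuum model of toluene, at B3LYP-D3(BJ)/def2-SVP, in electronic energy. Next, the barrier, counted from the separated molecules, rises by 1.9 kcal/mol on the way from the gas phase into the SMD (solvation model based on density) continuum model of toluene, at B3LYP-D3(BJ)/def2-SVP, in electronic energy. For the other solvent, the barrier, counted from the separated molecules, rises by 4.3 kcal/mol on the way from the gas phase into a conductor-like polarizable continuum model of acetonitrile, at B3LYP-D3(BJ)/def2-SVP, in electronic energy. Then the barrier, counted from the separated molecules, rises by 5.0 kcal/mol on the way from the gas phase into the SMD (solvation model based on density) continuum model of acetonitrile, at B3LYP-D3(BJ)/def2-SVP, in electronic energy.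

Where does the step lead? The path ends with a 2.1 kcal/mol reaction energy in electronic energy between the minima at the two ends of the path at B3LYP-D3(BJ)/def2-SVP in the gas phase. The same minima show a 2.9 kcal/mol reaction energy in electronic energy between the minima at the two ends of the path at ωB97M-V/def2-TZVP//B3LYP-D3(BJ)/def2-SVP in the gas phase. The separate molecules show a -1.8 kcal/mol reaction energy in electronic energy between the separate, relaxed molecules of the two sides at ωB97M-V/def2-TZVP//B3LYP-D3(BJ)/def2-SVP in the gas phase. The blind forecast of -5.0 kcal/mol for the reaction energy in electronic energy between the separate, relaxed molecules of the two sides at ωB97M-V/def2-TZVP//B3LYP-D3(BJ)/def2-SVP in the gas phase lies 3.2 kcal/mol under the calculated value.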